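`C=C/[CH:2]=[CH:8]\[CH:6]=[CH:9]/[CH2:5]C(C)(C)C>>C=C[CH2:2]/[CH:8]=[CH:6]\[CH:9]=[CH:5]\C(C)(C)C`

`C=C/[CH:2]=[CH:8]\[CH:6]=[CH:9]/[CH2:5]c1ccoc1>>C=C[CH2:2]/[CH:8]=[CH:6]\[CH:9]=[CH:5]\c1ccoc1`

The pair shown is made of two reactions of a single class: each time, from left to right as drawn, a [1,5]-sigmatropic hydrogen shift.

The tert-butyl member and the 3-furyl member share one open chain of seven carbons, with a vinyl end on C2 and then C8, C6, C9 and C5 in that order along it. On the left-hand side of each reaction, double bonds stand between C2 and C8 and between C6 and C9, and C5 is a saturated carbon carrying H5, a second hydrogen and the group. On the right-hand side stands an isomer of that molecule, in which C2 is the saturated carbon and carries the former H5. For both members, H5-C2 forms and H5-C5 breaks. C5-C9 rises to a double bond and C6-C8 rises to a double bond. C9-C6 drops to a single bond and C8-C2 drops to a single bond. The one group changed from member to member is the group on C5: a tert-butyl group in the tert-butyl member, a 3-furyl group in the 3-furyl member. On both sides it sits directly on C5, an atom whose bonds change: beside H5 on the left-hand side, and on the new C5-C9 double bond on the right-hand side.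

Reaction energies are ranked with their signs, the more negative being the lower, and not ranked at 1.0 kcal/mol or less apart; reactants and products keep the structures optimised at B3LYP-D3(BJ)/def2-SVP, at whichever level their energy is computed; right-hand side less left-hand side, taken between the reactant and the product, each at its lowest located minimum: that is either member's reaction energy; only the level changes; the reaction energies stay electronic and in the gas phase.

At M06-2X/def2-TZVP the reaction energy of the tert-butyl member is 4.1 kcal/mol and that of the 3-furyl member -0.3 kcal/mol: a difference of 4.4 kcal/mol, and the 3-furyl member lies lower.

At ωB97M-V/def2-TZVP, 3.3 kcal/mol is computed as the reaction energy of the tert-butyl member, -0.3 kcal/mol as that of the 3-furyl member; the two differ by 3.6 kcal/mol, with the 3-furyl member the lower.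

The 3-furyl member's reaction energy less the tert-butyl member's equals the energy of an exchange on paper, in which the 3-furyl member's reaction runs forwards and the tert-butyl member's backwards.

On going from M06-2X/def2-TZVP to ωB97M-V/def2-TZVP the reaction energy of the tert-butyl member shifts by -0.8 kcal/mol, the one of the 3-furyl member by 0.0 kcal/mol; that takes the difference from -4.4 kcal/mol to -3.6 kcal/mol: a change of 0.8 kcal/mol.

From 139 reactions of this class 243 pairs were formed and counted: 0.2 kcal/mol is the median size of a difference's change, 0.6 kcal/mol that of a reaction energy's shift; in eight pairs out of ten the change is 0.6 kcal/mol or less; of 125 pairs with a lower member at M06-2X/def2-TZVP, that member is still the lower at ωB97M-V/def2-TZVP in 118, the other one in none, and the call is too close in 7; this pair is one of the pairs counted for the class.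

In the case of one more pair from this class, no correction is applied: the difference at M06-2X/def2-TZVP is taken over at ωB97M-V/def2-TZVP, and eight times out of ten that misses by 0.6 kcal/mol or less; of the 125 ranked pairs the ranking survives in 118; for a single reaction energy the median shift is 0.6 kcal/mol: at least twice a difference's 0.2 kcal/mol; the accuracy of either level is not what these counts test.

This pair's own difference changes by 0.8 kcal/mol between the two settings, outside the rule's 0.6 kcal/mol; at M06-2X/def2-TZVP as at ωB97M-V/def2-TZVP, the lower reaction energy belongs to the 3-furyl member.

How often such an estimate holds was counted on some computed cases of the class; for further cases it may hold less often.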